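`[H]/N=[C:7](\N/[C:8](N)=[C:4](/C)O)[O:2]C`

A: Four atoms carry the change: C7, C8, C4 and O2, and at the saddle point they form a ring of four. The reactant is `[H]/N=[C:7](\N/[C:8](N)=[C:4](/C)O)[O:2]C`. The methoxy oxygen O2 sits on C7, and C7 is linked through a nitrogen to C8, which is drawn with a double bond to C4.
B: And the product?
A: It is `[H]/N=[C:7]1\N[C@:8]1(N)[C@:4](C)(O)[O:2]C`. C7-C8 forms, C4-O2 forms, and C7-O2 breaks. C8-C4 drops to a single bond. So the methoxy group leaves the imidate carbon for the carbon that bears the hydroxyl and methyl groups.
B: The product as drawn then holds a ring of three atoms, two carbons and the linking nitrogen. How high is the barrier for such a step, and what does the step cost from end to end?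
A: A convention comes before any number: what follows is electronic energy at B3LYP-D3(BJ)/def2-SVP in the gas phase wherever nothing else is named, with each barrier counted from the minimum at the reactant end of the path. The geometries of the saddle point and of both minima were optimised there; every other level is a single point on those structures.
B: Then start with the level of the geometries.
A: The calculation finds a 78.5 kcal/mol barrier in electronic energy above the minimum at the reactant end of the path at B3LYP-D3(BJ)/def2-SVP in the gas phase. Across the step it has a 22.8 kcal/mol reaction energy in electronic energy between the minima at the two ends of the path at B3LYP-D3(BJ)/def2-SVP in the gas phase.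
B: What does the same treatment give once the dispersion term is left out?
A: The saddle point then stands at a 79.7 kcal/mol barrier in electronic energy above the minimum at the reactant end of the path at B3LYP/def2-SVP//B3LYP-D3(BJ)/def2-SVP in the gas phase. As for the term itself, at B3LYP-D3(BJ)/def2-SVP, in electronic energy, the D3(BJ) dispersion term lowers the barrier, counted from the minimum at the reactant end of the path, by 1.2 kcal/mol. The two ends are separated by a 23.9 kcal/mol reaction energy in electronic energy between the minima at the two ends of the path at B3LYP/def2-SVP//B3LYP-D3(BJ)/def2-SVP in the gas phase.
B: Next the two levels with the other basis set. What comes out of them?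
A: One of them yields an 80.6 kcal/mol barrier in electronic energy above the minimum at the reactant end of the path at M06-2X/def2-TZVP//B3LYP-D3(BJ)/def2-SVP in the gas phase. For the shift, set against B3LYP-D3(BJ)/def2-SVP, M06-2X/def2-TZVP//B3LYP-D3(BJ)/def2-SVP raises the barrier, counted from the minimum at the reactant end of the path, by 2.1 kcal/mol, both in electronic energy in the gas phase. Its value across the step is a 19.6 kcal/mol reaction energy in electronic energy between the minima at the two ends of the path at M06-2X/def2-TZVP//B3LYP-D3(BJ)/def2-SVP in the gas phase.
B: And the remaining one?
A: There the computed result is a 77.9 kcal/mol barrier in electronic energy above the minimum at the reactant end of the path at ωB97M-V/def2-TZVP//B3LYP-D3(BJ)/def2-SVP in the gas phase, with a 19.4 kcal/mol reaction energy in electronic energy between the minima at the two ends of the path at ωB97M-V/def2-TZVP//B3LYP-D3(BJ)/def2-SVP in the gas phase.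
B: How does that barrier stand against the starting level?
A: In the comparison, set against B3LYP-D3(BJ)/def2-SVP, ωB97M-V/def2-TZVP//B3LYP-D3(BJ)/def2-SVP moves the barrier, counted from the minimum at the reactant end of the path, by 0.6 kcal/mol, which counts as about the same, both in electronic energy in the gas phase.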